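The groups on and next to the reacting atoms can be read off the structures as drawn: `C[N:2]([SiH3:3])[C:1](c1ccco1)=[O:6]>>C/[N:2]=[C:1](\c1ccco1)[O:6][SiH3:3]`. In the reactant, N2 carries a methyl group, a silyl group whose silicon is Si3, and the carbonyl carbon C1. C1 carries the doubly bonded oxygen O6 and a furan ring, attached through the ring carbon next to the ring oxygen. Si3 bears three hydrogen atoms, and N2 is its one other neighbour. O6 has C1 as its one neighbour. The reactant is thus a tertiary amide, with the methyl and silyl groups as its two nitrogen substituents. The furan is a ring of five atoms, four carbons and one oxygen, and it bears no further substituent as drawn. Neither structure carries a formal charge.

The product holds the same atoms, joined differently. Si3 is bonded to O6, N2 has the methyl group and C1 as its two neighbours, and C1 is doubly bonded to N2 and singly bonded to O6. The product is a silyl imidate, and its furan ring stands on C1, as in the reactant.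

The step drawn here, read from left to right, is a 1,3-shift of a silyl group from nitrogen to oxygen.

One bond forms and one breaks: Si3-O6 forms and Si3-N2 breaks. In the same step, N2-C1 rises to a double bond and C1-O6 drops to a single bond. The atoms whose bonding changes are thus Si3, N2, C1 and O6. Si3 begins on one end of the three-atom unit of N2, C1 and O6, and it ends on the other. The methyl group stays on N2 and the furan ring stays on C1, so these two groups are carried through the step at their own points of attachment. The three hydrogen atoms stay on Si3. How far have the two bonds at silicon come at the saddle point, on the path followed from it down to both ends?

At B3LYP-D3(BJ)/def2-SVP in the gas phase: electronic energies, counted from the minimum at the reactant end of the path; a bond's progress is the share made of its change in Wiberg bond order between the path's two ends. 12.4 kcal/mol up to the saddle point, +5.0 kcal/mol from end to end of the path. The saddle point has Si3-O6 at 1.92 Å (bond order 0.46) and Si3-N2 at 2.02 Å (bond order 0.47). There the two forming and breaking bonds have come 53% of their way on the mean; in its class, 162 steps computed alike, the median is 52% and eight of ten lie between 48% and 54%: this step lies at the upper edge of that span, within a point of its end. These steps split at their median reaction energy, +4.6 kcal/mol: the less uphill half has its saddle points at a median of 50%, the other half at 53%: 3 points apart, the less uphill half the less far along, but step by step the tie is weak (a correlation of +0.47 between reaction energy and progress; under +0.50): in this class the two halves do not part clearly; this step is of the more uphill half. Its class beside two others computed alike, in the order of their median reaction energies; each gives that median and the median of how far the bonds have come at the saddle points: 54 steps of the kind a [2+2] cycloaddition of a ketene with an alkyne to a cyclobutenone: -40.7 kcal/mol, 36%; 206 steps of the kind a propargyl Claisen-type [3,3]-sigmatropic rearrangement to an allene: -23.6 kcal/mol, 39%; this step's own class, 162 steps: +4.6 kcal/mol, 52%. A next step of this step's class has 4 points to allow for around the class's median: eight of ten or more of its steps keep within that.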